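What is the barrier of this step in two kinds of calculation on one set of geometries, where does the step stand among its like, and what does that offer for a next step?

In the step `C=C[C:4]1([NH2:2])[O:9][CH:5]1N>>C=C[C:4](=[O:9])[CH:5](N)[NH2:2]`, C4 of the reactant carries a vinyl group and the amino group with N2, and C5, its neighbour, carries a hydrogen and a second amino group. This step is classed by the bonds that change in it: a carbon-nitrogen bond forms, a carbon-nitrogen bond breaks, a carbon-oxygen bond breaks and a carbon-oxygen single bond becomes a double bond; the other members are steps that start from one molecule, taken from two public data sets and computed anew, that share this pattern. Membership goes by the changing bonds and by which of them share an atom, not by what else the molecule bears; the largest member has 10 non-hydrogen atoms.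

The reactant is a neutral epoxide, and its three-membered ring is made up of C4, C5 and O9. C4 bears no hydrogen. The vinyl group is joined to C4 through its inner carbon, which places its double bond next to the ring. C5-O9 breaks, which opens the epoxide, and C4-N2 breaks, which takes the amino group off C4. C5-N2 forms, so N2 passes across to C5. C4-O9 rises to a double bond. At the saddle point the reacting atoms C4, N2, C5 and O9 form a ring of four atoms. The product is a vinyl ketone with its carbonyl carbon at C4, and C5 now bears two amino groups and one hydrogen.

Gas phase, electronic energies, barriers from the minimum at the reactant end of the path; the geometries come from B3LYP-D3(BJ)/def2-SVP. This step's barrier reads 36.5 kcal/mol at M06-2X/def2-TZVP and 34.2 kcal/mol at ωB97M-V/def2-TZVP, a move by -2.3 kcal/mol. Its class, 128 steps computed alike, has a median of -2.5 kcal/mol for that change, with eight of ten from -3.8 kcal/mol to -1.5 kcal/mol: this step lies inside that span. What carries over to a next step computed alike is the barrier at M06-2X/def2-TZVP plus the class's median, with an allowance of 1.3 kcal/mol, as an estimate of the barrier at ωB97M-V/def2-TZVP: eight of ten or more of the counted steps lay inside. This step's own barriers, 36.5 kcal/mol at M06-2X/def2-TZVP and 34.2 kcal/mol at ωB97M-V/def2-TZVP, differ by 2.3 kcal/mol; the sum with the median, 34.0 kcal/mol, is 0.2 kcal/mol off, within the allowance. This step is one of the 128 steps counted.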